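What happens to the atoms in `c1cc([C:3]2=[CH:1][C:4](=[O:5])[C:2](=[O:6])[O:10]2)co1>>c1cc([C:3]([CH:1]=[C:4]=[O:5])=[O:10])co1.[C-:2]#[O+:6]`, and what can be said of the energy of its two sides?

Two bonds have to be broken, O10-C2 and C2-C4, and no pair of atoms that stands apart on the left is joined on the right. As drawn, from left to right, this step is a loss of carbon monoxide from a furan-2,3-dione to an alpha-oxoketene. On the left stands one molecule, `c1cc([C:3]2=[CH:1][C:4](=[O:5])[C:2](=[O:6])[O:10]2)co1`, a five-membered ring of O10, C2, C4, C1 and C3. In that ring, C2 and C4 each bear a carbonyl oxygen, O6 and O5 respectively, C1 carries a hydrogen, and C3 carries a furan ring. On the right stand two molecules. The first, `c1cc([C:3]([CH:1]=[C:4]=[O:5])=[O:10])co1`, is an open chain that runs from the furan ring through C3 and C1 to C4 and O5. The second, `[C-:2]#[O+:6]`, is carbon monoxide, made of C2 and O6. O10 is bound to C3 alone on the right, where O10-C3 rises to a double bond and forms the ketone carbonyl of the chain. C1-C3 drops to a single bond. C4-C1 rises to a double bond, and this gives the chain its ketene end. C2-O6, drawn double in the ring, is drawn triple in the small molecule, with a formal minus charge on C2 and a formal plus charge on O6.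

The two reaction energies told here are taken between the separate, relaxed molecules of the two sides, as the product side's energy less the reactant side's; the class is one in which one molecule becomes two; everything here is at B3LYP-D3(BJ)/def2-SVP in the gas phase, the geometries and harmonic frequencies too; each species counts as an ideal gas at 1 atm, 298.15 K. A correction of -16.0 kcal/mol leads from this step's reaction energy of 22.8 kcal/mol in electronic energy to 6.8 kcal/mol in free energy. One molecule ends as two, so vibration has turned into free motion: the entropy term alone comes to -13.3 kcal/mol; the remaining -2.7 kcal/mol of the correction comes from zero-point energy and thermal enthalpy. For the 8,144 computed steps of whatever class in which one molecule becomes two, the largest with 24 non-hydrogen atoms, the middle one of the corrections is -15.1 kcal/mol; four in five stay between -17.1 kcal/mol and -13.3 kcal/mol; for a similar step of a class not counted here: take 15.1 kcal/mol off its electronic reaction energy; margin 2.0 kcal/mol. The margin is too narrow for some kinds of splitting, though, which take off about 18 kcal/mol. Within the class, over 350 counted steps, the correction has its median at -15.7 kcal/mol; -16.2 kcal/mol to -14.9 kcal/mol holds four of five; the step told here stands inside that range. The class's rule gives a further step's reaction energy in free energy as its electronic reaction energy less 15.7 kcal/mol, give or take 0.8 kcal/mol (how far that range reaches from its median); what the margin covers is the correction's spread, not the error of a reaction energy. Here the rule by the count of molecules yields 7.7 kcal/mol and the calculation 6.8 kcal/mol: a gap of 0.9 kcal/mol, inside that rule's margin of 2.0 kcal/mol. By the class's median, 22.8 kcal/mol less 15.7 kcal/mol, the estimate for this step is 7.1 kcal/mol: a gap of 0.3 kcal/mol to the computed 6.8 kcal/mol, inside the class's margin of 0.8 kcal/mol; of the two the class's rule lands nearer. On the same geometries the more reliable ωB97M-V/def2-TZVP gives this step an electronic reaction energy of +14.6 kcal/mol.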